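Notes for later, on one step. The forecaster saw only the structures, the bonds that change, the level, the medium and what was asked; it saw no number of the calculation.

The step as drawn: `c1ccc(O[C:5]([CH:6]=[C:10]=[O:3])=[O:4])cc1.C[C:2]#[CH:8]>>C[c:2]1[c:10](=[O:3])[cH:6][c:5](Oc2ccccc2)[o:4][cH:8]1`. As drawn, from left to right, this step is a [4+2] cycloaddition of an alpha-oxoketene with an alkyne to a 4H-pyran-4-one. Partner A is `[O:3]=[C:10]=[CH:6][C:5](=[O:4])Oc1ccccc1`, which bears O3, O4, C5, C6 and C10, and partner B is `[CH:8]#[C:2]C`, which bears C2 and C8.

Reading the structures first. O4 is the carbonyl oxygen of the ester group on C5. C5 is joined to C6, and C6 to C10, the central carbon of the ketene, which carries O3. In the alkyne, C2 bears the methyl group and C8 bears the hydrogen. Two bonds form: O4-C8 and C10-C2. The product holds a six-membered ring. Going by the drawing, O4-C5 drops to a single bond, C5-C6 rises to a double bond and C6-C10 drops to a single bond. C8-C2 is triple on the left and double on the right. O3 stays a carbonyl oxygen on C10, and the phenoxy group stays on C5.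

Now the forecast. From the structures alone, the forecaster judged C10 to be the electrophilic heart of the system. It reasoned that the conjugated ester group would make C10 more electrophilic still. The forecaster concluded that the carbon-carbon bond should lead. It thought the methyl group would polarise the triple bond and make C8 the more nucleophilic end. The forecaster argued that pairing C8 with the nucleophilic O4 would be a mismatch of polarity. It reasoned that this mismatch and the weaker reactivity of an alkyne compared with an alkene would raise the barrier above that of a well-matched cycloaddition. The forecaster inferred a figure for the barrier from those two points. It expected C10-C2 to be fairly advanced at the saddle point. The forecaster expected O4-C8 to stay well behind, since the new ring oxygen bond would be weaker and would form late. It pictured the oxygen approaching a carbon still close to its alkyne form. The forecaster expected the transition state to sit on the early side, since the ketene unit would be little distorted and the alkyne would have bent only modestly when the first bond began to form.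

Energies next. What follows is electronic energy at ωB97M-V/def2-TZVP on geometries from B3LYP-D3(BJ)/def2-SVP in the gas phase wherever nothing else is named, with each barrier counted from the separated molecules. For the climb, the calculation arrives at a barrier in electronic energy above the separated molecules at ωB97M-V/def2-TZVP//B3LYP-D3(BJ)/def2-SVP in the gas phase that comes to 26.6 kcal/mol. The blind forecast of 22.0 kcal/mol for the barrier in electronic energy above the separated molecules at ωB97M-V/def2-TZVP//B3LYP-D3(BJ)/def2-SVP in the gas phase came out 4.6 kcal/mol too low. Across the whole step there is a reaction energy of -44.3 kcal/mol in electronic energy between the separate, relaxed molecules of the two sides at ωB97M-V/def2-TZVP//B3LYP-D3(BJ)/def2-SVP in the gas phase.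

On to the frontier orbitals. Partner A has the HOMO of partner A at -6.7 eV at B3LYP-D3(BJ)/def2-SVP and the LUMO of partner A at -1.9 eV at B3LYP-D3(BJ)/def2-SVP. Partner B has the HOMO of partner B at -7.3 eV at B3LYP-D3(BJ)/def2-SVP and the LUMO of partner B at 1.3 eV at B3LYP-D3(BJ)/def2-SVP. Pairing them up across the two molecules, the gap from the HOMO of partner A to the LUMO of partner B at B3LYP-D3(BJ)/def2-SVP, 8.0 eV, is larger than the gap from the HOMO of partner B to the LUMO of partner A at B3LYP-D3(BJ)/def2-SVP, 5.4 eV.

Then the saddle point itself. The path runs in one stage, and the optimised structure carries a single imaginary frequency of 390i cm-1. The carbon-carbon contact comes out with C10-C2 at 2.12 Å at the transition state. The forecast of 2.15 Å for C10-C2 came out 0.03 Å too long, which counts as a hit. The carbon-oxygen contact comes out with O4-C8 at 2.21 Å. The forecast of 2.55 Å for O4-C8 came out 0.34 Å too long. For scale, the finished ring has C10-C2 at 1.49 Å at the product end of the path and O4-C8 at 1.36 Å. Looking at the motion along the mode, O4-C8 makes up 23% of the stretching of the two forming bonds in the imaginary mode, and C10-C2 makes up 77% of the stretching of the two forming bonds in the imaginary mode.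

What remains is how far the electrons and bonds have moved. By bond order is meant the Wiberg bond order in the IAO basis, by charge the IAO charge, at B3LYP-D3(BJ)/def2-SVP. Between the partners, partner A has taken up 0.18 e of charge at the transition state, and partner B has given up 0.18 e of charge at the transition state. Around the ester end of the ring, the structure has C5-C6 with a bond order of 1.18 at the transition state and O4-C5 with a bond order of 1.59. The ketene end has C6-C10 with a bond order of 1.47 and O3-C10 with a bond order of 1.91. The alkyne keeps C8-C2 with a bond order of 2.46. The two forming bonds show O4-C8 with a bond order of 0.18 and C10-C2 with a bond order of 0.33, and the pair has a synchronicity of 0.67 at the transition state. Measured against the product, O4-C8 has covered 16% of the way to its product bond order at the transition state, and C10-C2 has covered 32% of the way to its product bond order. On average the two forming bonds stand at 24% of their change in bond order. The blind forecast that the transition state would be early holds: this is an early transition state.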